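I start with the drawing: `N#Cc1cccc([N:1]=[N+:2]=[N-:5])c1.c1coc([C:8]#[CH:9])c1>>N#Cc1cccc(-[n:1]2[n:2][n:5][cH:9][c:8]2-c2ccco2)c1`. N1 carries a benzene ring, and that ring has a cyano group meta to N1. N2 sits in the middle of the azide chain, and N5 is its bare end. On the other partner, C8 carries a furan ring, joined through the ring carbon next to the oxygen. C9 carries only a hydrogen.

Now I read across the arrow. N1-C8 forms, and N5-C9 forms. Those are the two new bonds. The product holds a five-membered ring of three nitrogens and two carbons. N1 and C8 are neighbours in that ring, so the benzene ring and the furan ring end up on adjacent atoms. As drawn, from left to right, this step is a 1,3-dipolar cycloaddition of an azide to an alkyne.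

I fix the geometries now. The saddle point and the minima on both sides were optimised at B3LYP-D3(BJ)/def2-SVP, and every other level is a single point on those structures. Three things are open. What does each other level do to the barrier? How high is the barrier at each level? What reaction energy does each level give?

I need a convention before any energy, and I commit to it here: what follows is electronic energy at B3LYP-D3(BJ)/def2-SVP in the gas phase, with each barrier counted from the separated molecules, wherever nothing else is named.

I take the shifts now, beginning with the two levels that share a functional and differ in basis set. Going from B3LYP-D3(BJ)/def2-SVP to M06-2X/6-31G(d)//B3LYP-D3(BJ)/def2-SVP, in electronic energy in the gas phase, raises the barrier, counted from the separated molecules, by 4.8 kcal/mol. I change the basis set and stay with that functional. Going from B3LYP-D3(BJ)/def2-SVP to M06-2X/6-311+G(d,p)//B3LYP-D3(BJ)/def2-SVP, in electronic energy in the gas phase, raises the barrier, counted from the separated molecules, by 6.8 kcal/mol. Two other functionals remain, and I take them one at a time. Going from B3LYP-D3(BJ)/def2-SVP to ωB97X-D/def2-SVP//B3LYP-D3(BJ)/def2-SVP, in electronic energy in the gas phase, raises the barrier, counted from the separated molecules, by 4.7 kcal/mol. One level is left. Going from B3LYP-D3(BJ)/def2-SVP to PBE0-D3(BJ)/def2-TZVP//B3LYP-D3(BJ)/def2-SVP, in electronic energy in the gas phase, raises the barrier, counted from the separated molecules, by 3.1 kcal/mol.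

Now I want the barriers themselves. My starting point is an 11.0 kcal/mol barrier at B3LYP-D3(BJ)/def2-SVP in the gas phase, in electronic energy, above the separated molecules. In the order I just used, the step then has a 15.8 kcal/mol barrier at M06-2X/6-31G(d)//B3LYP-D3(BJ)/def2-SVP in the gas phase, in electronic energy, above the separated molecules. Next stands a 17.8 kcal/mol barrier at M06-2X/6-311+G(d,p)//B3LYP-D3(BJ)/def2-SVP in the gas phase, in electronic energy, above the separated molecules. Then comes a 15.7 kcal/mol barrier at ωB97X-D/def2-SVP//B3LYP-D3(BJ)/def2-SVP in the gas phase, in electronic energy, above the separated molecules. I close this round with a 14.1 kcal/mol barrier at PBE0-D3(BJ)/def2-TZVP//B3LYP-D3(BJ)/def2-SVP in the gas phase, in electronic energy, above the separated molecules.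

That leaves the product side, and I keep the order. I begin with a reaction energy of -70.1 kcal/mol at B3LYP-D3(BJ)/def2-SVP in the gas phase, in electronic energy, between the separate, relaxed molecules of the two sides. The ring closure then carries a reaction energy of -75.5 kcal/mol at M06-2X/6-31G(d)//B3LYP-D3(BJ)/def2-SVP in the gas phase, in electronic energy, between the separate, relaxed molecules of the two sides. Next I note a reaction energy of -70.1 kcal/mol at M06-2X/6-311+G(d,p)//B3LYP-D3(BJ)/def2-SVP in the gas phase, in electronic energy, between the separate, relaxed molecules of the two sides. Then comes a reaction energy of -77.1 kcal/mol at ωB97X-D/def2-SVP//B3LYP-D3(BJ)/def2-SVP in the gas phase, in electronic energy, between the separate, relaxed molecules of the two sides. I finish on a reaction energy of -73.2 kcal/mol at PBE0-D3(BJ)/def2-TZVP//B3LYP-D3(BJ)/def2-SVP in the gas phase, in electronic energy, between the separate, relaxed molecules of the two sides.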